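`C[C:6](C)=[N+:2]=[N-:7].c1coc(C[C:8]#[CH:3])n1>>C[C:6]1(C)[N:2]=[N:7][CH:3]=[C:8]1Cc1ncco1`

`C[C:6](C)=[N+:2]=[N-:7].c1cc(C[C:8]#[CH:3])co1>>C[C:6]1(C)[N:2]=[N:7][CH:3]=[C:8]1Cc1ccoc1`

The two reactions drawn here belong to one class: read from left to right, each is a 1,3-dipolar cycloaddition of a diazo compound to an alkyne.

One change separates the two structures: the ring on the methylene of the alkyne. The oxazol-2-yl member has an oxazole there, bonded through its ring carbon between oxygen and nitrogen; the 3-furyl member has a furan, bonded through a ring carbon with no bond to the oxygen. Both rings have five atoms. The rest is shared. The diazo partner is the same molecule in both: C6 carries two methyl groups and is double-bonded to N2, which has the formal plus charge, and N7 at the end has the formal minus charge. The alkyne is terminal: C3 carries the hydrogen, C8 the methylene. In both members C6-C8 forms and N7-C3 forms; C6-N2 drops to a single bond and C8-C3 drops to a double bond. No bond breaks outright. The changed ring stands on the methylene and the methylene on C8, an atom that gains a bond, which puts the ring one atom away from the reacting atoms. Each product is a ring of five atoms, C6, N2, N7, C3 and C8, with the two methyl groups on C6, a double bond between N2 and N7 and another between C3 and C8. The methylene and its oxazole or furan stay on C8.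

Both media use one set of geometries, optimised in the gas phase; no lower barrier is named where the two lie within 1.0 kcal/mol; every barrier below is an electronic energy at B3LYP-D3(BJ)/def2-SVP; the two barriers have the same kind of zero: the separated molecules.

The oxazol-2-yl member comes to a barrier of 8.0 kcal/mol in the gas phase, the 3-furyl member to one of 10.7 kcal/mol: the oxazol-2-yl member has the lower barrier, by 2.7 kcal/mol.

The barriers in a conductor-like polarizable continuum model of acetonitrile are 10.3 kcal/mol for the oxazol-2-yl member and 11.7 kcal/mol for the 3-furyl member; the oxazol-2-yl member's is the lower by 1.4 kcal/mol.

Going from the gas phase to the conductor-like model of acetonitrile, the barrier of the oxazol-2-yl member moves by +2.3 kcal/mol, that of the 3-furyl member by +1.0 kcal/mol; the 3-furyl member's barrier less the oxazol-2-yl member's makes a gap of +2.7 kcal/mol before the change and of +1.4 kcal/mol after, a move of 1.3 kcal/mol.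

For the 326 pairs counted in this class, which 312 reactions make up, a gap moves by 0.6 kcal/mol in the median where a barrier moves by 1.5 kcal/mol (sizes alone), and by 1.4 kcal/mol or less in eight pairs of ten; 225 of the pairs have a gap that is called in the gas phase: in the conductor-like model of acetonitrile the order is kept in 203 of these, turned round in 1 and too close to call in 21; the count takes in this pair too.

With a further pair of the class in view, take the gap in the gas phase as the estimate of the gap in the conductor-like model of acetonitrile, usually to within 1.4 kcal/mol; against a gap's 0.6 kcal/mol, a barrier's own median move is 1.5 kcal/mol: twice as much or more; the 1.4 kcal/mol comes from the spread of the gaps' moves and says nothing of the error of the continuum model.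

Here the gap moves by 1.3 kcal/mol, which is within the allowance of 1.4 kcal/mol; and the order stands: the lower barrier is the oxazol-2-yl member's in the gas phase and in the conductor-like model of acetonitrile.

How often such an estimate holds was counted on some computed cases of the class; for further cases it may hold less often.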